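The first reaction is `O[N+:4]1=[C-:2][CH2:1]CN1>>O[N:4]1NC[CH:1]=[CH:2]1`, and the second reaction is `C[C:8](C)=[N:12][C:10](O)=[CH2:3]>>C[C:8]1(C)[N:12]=[C:10](O)[CH2:3]1`. Two drawings, two arrows. I read each one atom by atom and commit to every bond before I move on.

I take the first reaction. What goes in? A ring of five atoms. I walk round it: N4, C2, C1, a methylene carbon, a nitrogen with one hydrogen, and back to N4. Five atoms, counted. N4 carries a hydroxyl group. N4 also bears a formal plus charge and C2 a formal minus charge, and a double bond joins the two. C2 carries no hydrogen. C1 carries two, and H1 is one of them. The methylene carbon carries two and the ring nitrogen one. With the hydroxyl hydrogen that makes six bonds to hydrogen.

Now the right side of the arrow. The ring is still there, with the same five atoms in the same sequence. N4 still carries the hydroxyl group, and now it bears no charge. C2 bears no charge either. C2 now carries a hydrogen, and that hydrogen is the former H1. C1 is left with one hydrogen. A double bond now joins C1 and C2. I count the bonds to hydrogen again and get six.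

So I commit to the changes. C1-H1 breaks. C2-H1 forms. H1 has moved from one ring carbon to its neighbour. N4-C2 drops to a single bond. C2-C1 rises to a double bond. One bond forms, one breaks, and two change order. The methylene carbon, the ring nitrogen with its hydrogen and the hydroxyl group keep the bonds they had. What stands at the end that was absent at the start? A carbon-carbon double bond inside the ring, a hydrogen on each of the two carbons it joins, and a molecule free of formal charges.

Each barrier is counted from the minimum at the reactant end of the path; all stand at ωB97M-V/def2-TZVP on geometries from B3LYP-D3(BJ)/def2-SVP in the gas phase. I hold on to the four reacting atoms: C1, C2, N4 and H1. Temperature 298.15 K; zero-point and thermal terms from a frequency calculation at B3LYP-D3(BJ)/def2-SVP. The first reaction moves one hydrogen across one ring bond, and its five-membered ring stays closed. For the first reaction, in kcal/mol: 37.8 in electronic energy, 34.9 with zero-point energy, 34.7 as an enthalpy, 35.1 as a free energy (harmonic, 1 atm), 35.1 as a free energy (low modes after Grimme, 1 M).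

Now the second reaction. What goes in here is an open chain, with no ring anywhere. I read along its reacting atoms: C3, C10, N12, C8. C3 is a methylene end with two hydrogens, and a double bond joins it to C10. C10 carries a hydroxyl group. A single bond joins C10 to N12. A double bond joins N12 to C8. C8 carries two methyl groups. N12 carries no hydrogen. No atom bears a formal charge. The two methyl groups hold six bonds to hydrogen, C3 holds two, the hydroxyl group one: nine in all.

The right side of the arrow shows a ring of four atoms: C8, N12, C10, C3, and back to C8. C8 still carries both methyl groups, and it now has four single bonds, two of them in the ring. C10 still carries the hydroxyl group. C3 still carries its two hydrogens. Nine bonds to hydrogen again, and every hydrogen stays on the atom it started on.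

I commit here too. C8-C3 forms, and that new bond closes the ring. C10-C3 drops to a single bond. C8-N12 drops to a single bond. C10-N12 rises to a double bond. One bond forms, none breaks, and three change order. Two double bonds go in and one comes out, now between C10 and N12. What stands at the end is a ring carrying a carbon-nitrogen double bond, where the start had an open chain.

From electronic energy to free energy, the second reaction's barrier in kcal/mol reads 36.4 (electronic energy), 35.6 (zero-point energy added), 35.2 (enthalpy), 36.2 (free energy, harmonic, 1 atm), 36.1 (free energy, low modes after Grimme, 1 M).

Back to the drawings. Each one has a single species on the left of its arrow. Moving the standard state from 1 atm to 1 M leaves both free-energy barriers as they are: in each reaction one species goes in and one saddle point comes out. What is left of the last step once the standard state is set aside, about 0.0 in the first reaction and about 0.0 kcal/mol in the second, is the low modes' treatment after Grimme.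

I lay the two drawings next to each other. In the first reaction a hydrogen changes carbon atoms, and in the second reaction two carbon atoms join. The first reaction keeps its ring of five atoms, and the second reaction builds a ring of four atoms out of a chain. Both reactants carry a hydroxyl group, on a ring nitrogen in the first reaction and on a chain carbon in the second reaction, and in both it stays where it is. Formal charges appear in the reactant of the first reaction alone. I count six heavy atoms in the first reaction and seven in the second reaction. Both products are neutral.

Side by side, one or more of the bonds that form or break in the first reaction end at a hydrogen atom, in the second reaction none does; both start from one molecule and end as one; the two are paired because their electronic barriers lie within 5.0 kcal/mol, their heavy atoms within three, they share no molecule and are not of one class. In electronic energy the first reaction's barrier is the higher by 1.4 kcal/mol; in free energy (low modes after Grimme, 1 M) the two lie within 1.0 kcal/mol of each other: the gap has closed to within that mark. Zero-point energy changes the first reaction's barrier less the second's by -2.1, the step to enthalpy by +0.2, the step to free energy by -0.6 and the last step by +0.1 kcal/mol: -2.4 kcal/mol in all, from +1.4 kcal/mol in electronic energy to -1.0 kcal/mol in free energy (low modes after Grimme, 1 M); a plus raises the first reaction's barrier against the second's. Of the four steps zero-point energy moves the gap most; in 74 of every 100 pairs of this kind (a hydrogen at the changing bonds in one reaction alone; both from one molecule to one) drawn as this one is, computed alike, in which one step leads at all, the same step leads. Zero-point energy shifts the first reaction's barrier by -2.9 and the second reaction's by -0.8 kcal/mol; 2.1 kcal/mol lies between the two steps, and the lower one is the first reaction's.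

C1-H1, the bond that breaks, stands on the ring carbon C1, the neighbour of C2 inside the ring of five atoms. The first reaction has six modes above 2,500 cm-1 in the reactant and five at the saddle point; the second has nine and nine; in both the first count equals the number of bonds to hydrogen atoms; the first reaction has one such mode fewer at its saddle point and one bond to hydrogen that breaks, C1-H1; the second reaction has none fewer and none that breaks. Both reactants carry a hydroxyl hydrogen and hydrogens on carbon, and I set their bond stretches beside everything else: of the two zero-point steps the modes above 2,500 cm-1 give -4.3 in the first reaction and -0.2 kcal/mol in the second, 4.1 kcal/mol apart, the lower in the first reaction; all other modes together give +1.4 in the first and -0.6 kcal/mol in the second. My pair puts a hydrogen at the changing bonds of one drawing alone: the zero-point step is the lower where a hydrogen is among the atoms whose bonds form or break, as in 79 of 100 pairs of this kind; here every pair of the kind is counted, whichever step leads, and only the two zero-point steps are compared. Stretches of bonds to hydrogen make up the modes above 2,500 cm-1; the first reaction's saddle point has one such stretch fewer than the reactant, that of the bond to hydrogen that breaks, and that stretch's zero-point energy comes off the barrier; the modes above 2,500 cm-1 put 4.1 kcal/mol between the two zero-point steps, and all other modes together take back 2.0 kcal/mol of it.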